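What happens to the barrier of this step when the same geometries are evaluated by a second kind of calculation, and what should I allow for on the next step of its kind?

Let us take the groups at the reacting atoms straight from the drawing, `C[O:4][C:2][CH2:7]F>>C[O:4]/[CH:2]=[CH:7]/F`: a methoxy group sits on C2, bound through its oxygen O4, and a fluorine atom sits on the neighbouring carbon C7. The step drawn here, read from left to right, is a 1,2-shift of hydrogen in a singlet carbene.

Now go through the reactant, `C[O:4][C:2][CH2:7]F`, one atom at a time. C2 is the carbene carbon. As drawn, it carries exactly two bonds, one to O4 and one to C7, and it bears no hydrogen. C7 is a saturated carbon with four bonds: to C2, to the fluorine, to H7 and to a second hydrogen. O4 carries a methyl group on its other side. Both ends of the shift therefore bear a heteroatom, oxygen at C2 and fluorine at C7.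

The atom that changes its place is H7, which starts on C7 and ends on C2. The H7-C7 bond breaks. One bond breaks and one bond forms, and both changes belong to the same step. The product, `C[O:4]/[CH:2]=[CH:7]/F`, holds exactly the atoms of the reactant, so one molecule simply isomerises and no partner takes part. What is new in it is the H7-C2 bond and a C7-C2 double bond; C2 now bears O4 and the former H7, and C7 bears the fluorine and its remaining hydrogen. The carbon-fluorine bond and the bond from O4 to the methyl carbon are drawn alike on both sides.

Geometries from B3LYP-D3(BJ)/def2-SVP; on them electronic energies in the gas phase, barriers from the reactant at its lowest located minimum. 25.6 kcal/mol at B3LYP-D3(BJ)/def2-SVP, 25.4 kcal/mol at ωB97M-V/def2-TZVP: this step's barrier moves by -0.2 kcal/mol between the two. Over 117 steps of the class, computed alike, that change has a median of +0.8 kcal/mol; its middle eight tenths run from -0.7 kcal/mol to +2.2 kcal/mol: this step lies inside that span. In eight of ten or more of these steps the class's median, added to the barrier at B3LYP-D3(BJ)/def2-SVP, gave the barrier at ωB97M-V/def2-TZVP to within 1.5 kcal/mol: on a next step of the class computed alike allow for that much. On this step itself 25.6 kcal/mol with the median added gives 26.4 kcal/mol, 1.0 kcal/mol from the 25.4 kcal/mol at ωB97M-V/def2-TZVP: within that allowance; taken as it is, the barrier at B3LYP-D3(BJ)/def2-SVP misses that at ωB97M-V/def2-TZVP by 0.2 kcal/mol; this step is one of the 117 steps counted.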